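In `O=[C:1]=[CH:4]c1cccs1.C(c1cccs1)=[C:9]=[O:7]>>O=[C:1]1[C@@H:4](c2cccs2)/[C:9](=C/c2cccs2)[O:7]1` the two partners are one and the same molecule, `O=C=Cc1cccs1`, drawn twice. In the left partner a thiophene ring and a hydrogen sit on C4, and C4 stands next to C1, which carries its oxygen. In the right partner O7 sits on C9, and the thiophene ring stands on the unlabelled carbon next to C9. Two bonds form, C4-C9 and C1-O7. C4-C1 drops to a single bond, and C9-O7 drops to a single bond. The product as drawn has a four-membered ring, with a carbonyl group on one ring carbon and a double bond leading out of the ring to the carbon that bears the second thiophene ring.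

The step drawn here, read from left to right, is a [2+2] cycloaddition of two ketenes to a 4-alkylidene beta-lactone (the diketene type).

How high does the saddle point of this step lie, what is the reaction energy, and by how much does each number differ from level to level? The saddle point and the minima on both sides were optimised at B3LYP-D3(BJ)/def2-SVP; each further level named below is a single point on those geometries. The level is B3LYP-D3(BJ)/def2-SVP in the gas phase and the energies are given in electronic energy, unless something else is named; a barrier is counted from the separated molecules. The step has to pass a barrier of 13.1 kcal/mol in electronic energy above the separated molecules at B3LYP-D3(BJ)/def2-SVP in the gas phase. Across the whole step the calculation gives a reaction energy of -30.4 kcal/mol in electronic energy between the separate, relaxed molecules of the two sides at B3LYP-D3(BJ)/def2-SVP in the gas phase.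

The dispersion term is the first part of the level to take apart. At B3LYP-D3(BJ)/def2-SVP, in electronic energy, the D3(BJ) dispersion term lowers the barrier, counted from the separated molecules, by 7.1 kcal/mol. The level that leaves this term out comes next. On the same geometries the step has a barrier of 20.1 kcal/mol in electronic energy above the separated molecules at B3LYP/def2-SVP//B3LYP-D3(BJ)/def2-SVP in the gas phase. For the step as a whole there stands a reaction energy of -24.9 kcal/mol in electronic energy between the separate, relaxed molecules of the two sides at B3LYP/def2-SVP//B3LYP-D3(BJ)/def2-SVP in the gas phase.

A different basis set comes next. Here the saddle point carries a barrier of 14.9 kcal/mol in electronic energy above the separated molecules at B3LYP-D3(BJ)/def2-TZVP//B3LYP-D3(BJ)/def2-SVP in the gas phase. The full step comes out with a reaction energy of -24.2 kcal/mol in electronic energy between the separate, relaxed molecules of the two sides at B3LYP-D3(BJ)/def2-TZVP//B3LYP-D3(BJ)/def2-SVP in the gas phase. Set against B3LYP-D3(BJ)/def2-SVP, B3LYP-D3(BJ)/def2-TZVP//B3LYP-D3(BJ)/def2-SVP raises the barrier, counted from the separated molecules, by 1.8 kcal/mol, both in electronic energy in the gas phase.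

Another functional is the next change. On those geometries the step is assigned a barrier of 15.3 kcal/mol in electronic energy above the separated molecules at M06-2X/6-311+G(d,p)//B3LYP-D3(BJ)/def2-SVP in the gas phase. The two sides of the reaction stand at a reaction energy of -29.1 kcal/mol in electronic energy between the separate, relaxed molecules of the two sides at M06-2X/6-311+G(d,p)//B3LYP-D3(BJ)/def2-SVP in the gas phase. Set against B3LYP-D3(BJ)/def2-SVP, M06-2X/6-311+G(d,p)//B3LYP-D3(BJ)/def2-SVP raises the barrier, counted from the separated molecules, by 2.2 kcal/mol, both in electronic energy in the gas phase.

Then the basis set changes once more. The saddle point now carries a barrier of 16.8 kcal/mol in electronic energy above the separated molecules at M06-2X/def2-TZVP//B3LYP-D3(BJ)/def2-SVP in the gas phase. The whole step comes to a reaction energy of -28.5 kcal/mol in electronic energy between the separate, relaxed molecules of the two sides at M06-2X/def2-TZVP//B3LYP-D3(BJ)/def2-SVP in the gas phase. Set against B3LYP-D3(BJ)/def2-SVP, M06-2X/def2-TZVP//B3LYP-D3(BJ)/def2-SVP raises the barrier, counted from the separated molecules, by 3.7 kcal/mol, both in electronic energy in the gas phase.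

One further functional remains. The step here has a barrier of 16.2 kcal/mol in electronic energy above the separated molecules at ωB97X-D/6-311+G(d,p)//B3LYP-D3(BJ)/def2-SVP in the gas phase. Its two sides stand at a reaction energy of -29.7 kcal/mol in electronic energy between the separate, relaxed molecules of the two sides at ωB97X-D/6-311+G(d,p)//B3LYP-D3(BJ)/def2-SVP in the gas phase. Set against B3LYP-D3(BJ)/def2-SVP, ωB97X-D/6-311+G(d,p)//B3LYP-D3(BJ)/def2-SVP raises the barrier, counted from the separated molecules, by 3.1 kcal/mol, both in electronic energy in the gas phase.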